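The two reactants, `[H]/[N:1]=[C:9](/C)[CH:6]=[C:5]=O` and `[H]/[N:1]=[CH:9]\[CH:6]=[C:5]=O`, carry the same chain: an imine made of N1 and C9, joined through C6 to the ketene carbon C5. The one position that varies is C9, which bears a methyl group in one member and a hydrogen in the other. C9 is itself a reacting atom. In the step written as `[H]/[N:1]=[C:9](/C)[CH:6]=[C:5]=O>>C[C@:9]12[C:5](=O)[C@H:6]1[NH:1]2`, C9-C5 forms and C6-N1 forms, and the product `C[C@@]12N[C@@H]1C2=O` holds two three-membered rings that share one edge; `O=C1C2NC12` is the same skeleton with hydrogen at that bridgehead.

From the structures alone, the forecaster reasoned that the methyl group would act in two opposing ways. As a donor into C9 it should help the bond toward C5 to form. The forecaster argued that a bridgehead carbon with four heavy neighbours would make the folding skeleton pay for the extra group. It judged that this penalty would outweigh the electronic help, and it expected the hydrogen member to have the lower barrier by a small margin.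

For the energies, barriers are counted from the minimum at the reactant end of the path; unless something else is named they are given in electronic energy, in the gas phase, at ωB97M-V/def2-TZVP//B3LYP-D3(BJ)/def2-SVP. On the order of the two members, the blind forecast that the hydrogen member would have the lower barrier does not hold: the barrier in electronic energy above the minimum at the reactant end of the path at ωB97M-V/def2-TZVP//B3LYP-D3(BJ)/def2-SVP in the gas phase for the methyl member, 79.2 kcal/mol, is lower than that for the hydrogen member, 80.7 kcal/mol. The blind forecast of 2.0 kcal/mol for the gap by which the hydrogen member would lie below the other, both barriers taken in electronic energy above the minimum at the reactant end of the path at ωB97M-V/def2-TZVP//B3LYP-D3(BJ)/def2-SVP in the gas phase, came out 3.5 kcal/mol too large. Stated from one member to the other, the barrier in electronic energy above the minimum at the reactant end of the path at ωB97M-V/def2-TZVP//B3LYP-D3(BJ)/def2-SVP in the gas phase of the methyl member lies 1.5 kcal/mol below that of the hydrogen member.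

The transition states come next, and bond orders are Wiberg bond orders in the IAO basis and charges are IAO charges, at B3LYP-D3(BJ)/def2-SVP. The varied group stands on C9, and the bond to ask about at once is C9-C5. C9-C5 is further along than C6-N1 at the transition state of the methyl member, and at the transition state of the hydrogen member, C6-N1 is less advanced than C9-C5. As to the place along the path, the transition state is central in both members. Across the remaining quantities, the two members are about the same in the share of its change in bond order that C9-C5 has made, the share of its change in bond order that C6-N1 has made, the charge on C5 and the charge on C6, all at the transition state. The substituted atom itself is where the members part: the charge on C9 at the transition state of the hydrogen member, -0.01 e, is more negative than that at the transition state of the methyl member, 0.15 e. Its neighbour in the imine carries -0.35 e on N1 at the transition state of the methyl member and -0.33 e on N1 at the transition state of the hydrogen member. At the end of the step, the reaction energy in electronic energy between the minima at the two ends of the path at ωB97M-V/def2-TZVP//B3LYP-D3(BJ)/def2-SVP in the gas phase for the hydrogen member, 43.3 kcal/mol, and that for the methyl member, 43.0 kcal/mol, are about the same. With the energies taken on the geometries' own footing, the calculation gives a 79.6 kcal/mol barrier in electronic energy above the minimum at the reactant end of the path at B3LYP-D3(BJ)/def2-SVP in the gas phase for the methyl member. The other reactant shows an 81.8 kcal/mol barrier in electronic energy above the minimum at the reactant end of the path at B3LYP-D3(BJ)/def2-SVP in the gas phase for the hydrogen member.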